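Let us start with what is on the board. The lactone ring of `O=[C:9]1[CH2:8][C@@H:3](c2cccc(C(F)(F)F)c2)[O:7]1` has four members. C3 carries the aryl ring, with the trifluoromethyl group meta to the point of attachment, and C3 is also bonded to the ring oxygen O7. Beside C3 sits C8, a methylene group, which is joined in turn to the carbonyl carbon C9. C9 closes the ring through O7 and carries the second oxygen. Reading across to the products, `O=[C:9]=[O:7]` and `[CH2:8]=[CH:3]c1cccc(C(F)(F)F)c1`, we see that two bonds break, C3-O7 and C8-C9. C8-C3 rises to a double bond, and O7-C9 rises to a double bond.

What could one foresee from these drawings alone? The forecaster reasoned that the aryl ring would stabilise any positive charge that developed at C3. It expected the carbonyl-bound O7 to take up negative charge. The forecaster thought the trifluoromethyl group would weaken this stabilisation somewhat. To the forecaster, C8-C9 had no comparable way to stabilise a polar cleavage, so it should break once the carbon dioxide was already being expelled. The forecaster concluded that C3-O7 would stretch ahead of C8-C9. It expected no intermediate and a path in one stage. The forecaster argued that two strong sigma bonds would have to break with little compensating bond formation at the saddle. It expected the great stability of carbon dioxide to help, and it expected the benzylic position to lower the barrier. It guessed a figure for the barrier from that balance. The forecaster assumed the step to be close to thermoneutral, and it judged that the transition state would sit centrally along the path.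

Now we follow the reaction from the reactant end to the product end, and we need two conventions for that. What follows is electronic energy at B3LYP-D3(BJ)/def2-SVP in the gas phase wherever nothing else is named, with each barrier counted from the minimum at the reactant end of the path. The bond orders are of Wiberg's kind, in the IAO basis and the charges are IAO charges.

What do we see of the two ring bonds at the foot of the stretch? 3% into the stretch of the path in which the bonds change, the electronic energy at B3LYP-D3(BJ)/def2-SVP in the gas phase stands at 7.6 kcal/mol above the minimum at the reactant end of the path; C8-C9 is 1.52 Å long (bond order 0.94), C3-O7 is 1.64 Å long (0.81).

We move on to the saddle. Where does it lie? The transition state comes at 57% of the stretch of the path in which the bonds change. The climb to that saddle comes out as a 33.5 kcal/mol barrier in electronic energy above the minimum at the reactant end of the path at B3LYP-D3(BJ)/def2-SVP in the gas phase. Beside it stands a 40.3 kcal/mol barrier in electronic energy above the minimum at the reactant end of the path at ωB97M-V/def2-TZVP//B3LYP-D3(BJ)/def2-SVP in the gas phase. Concerning the height, the blind forecast of 37.0 kcal/mol for the barrier in electronic energy above the minimum at the reactant end of the path at B3LYP-D3(BJ)/def2-SVP in the gas phase came out 3.5 kcal/mol too high.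

Let us stay at the saddle and look at the two ring bonds. At the saddle itself, C3-O7 is further along than C8-C9 at the transition state. Each bond also has a midpoint that we can mark on the board. C3-O7 is half changed at 40% of the stretch of the path in which the bonds change, and C8-C9 is half changed at 64% of that stretch. Turning to the sequence, the blind forecast that C3-O7 would change before C8-C9 along the path holds: along the path C8-C9 lags behind C3-O7. The forecast that the transition state would be central holds: judged by how far the bond changes have come, the transition state is central.

Now to the product end of the stretch. What is left of the two ring bonds there? 99% into the stretch of the path in which the bonds change, the electronic energy at B3LYP-D3(BJ)/def2-SVP in the gas phase stands at 5.3 kcal/mol above the minimum at the reactant end of the path; C8-C9 is 2.25 Å long (bond order 0.09), C3-O7 is 2.45 Å long (0.01). For the profile as a whole, the blind forecast that the path would run in one stage holds: the path runs in one stage.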